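Which bonds have to be made and broken between the labelled atoms? Read them off the reaction as drawn: `[N-:6]=[N+:7]=[O:1].CCOC(=O)C[C:5]#[CH:9]>>CCOC(=O)C[c:5]1[o:1][n:7][n:6][cH:9]1`. The step drawn here, read from left to right, is a 1,3-dipolar cycloaddition of nitrous oxide to an alkyne.

You have two bonds to make, O1-C5 and N6-C9. What about the bonds to break? No atom leaves its partner here: O1-N7 drops to a single bond, and C5-C9, a triple bond in the alkyne, is drawn as a double bond in the product.

Now look at the two molecules. Nitrous oxide, `[N-:6]=[N+:7]=[O:1]`, is a chain of three atoms with N7 in the middle, a formal plus charge on N7 and a formal minus charge on N6. The alkyne, `CCOC(=O)C[C:5]#[CH:9]`, is an ethyl ester. What sits on its reacting carbons? C9 is the terminal carbon and carries one hydrogen, while C5 carries a methylene group, and that methylene is joined to the carbonyl carbon of the ester group.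

What do you get in the product, `CCOC(=O)C[c:5]1[o:1][n:7][n:6][cH:9]1`? You get a neutral five-membered ring, with the methylene group on C5 and the hydrogen on C9. At the saddle point, the reacting atoms form a ring of five atoms.

The barriers told here are electronic energies, all at B3LYP-D3(BJ)/def2-SVP; a solvent model enters by single points alone, on the geometries optimised in the gas phase; a barrier is counted from the separated molecules. This step has a barrier of 22.0 kcal/mol in the gas phase and one of 24.5 kcal/mol in a conductor-like polarizable continuum model of acetonitrile; the shift with the change of medium is +2.5 kcal/mol. In the class as counted, 99 steps, the median shift of the barrier is +1.7 kcal/mol; eight of ten lie between +1.3 kcal/mol and +2.3 kcal/mol; this step belongs to those counted and lies above that span. Turning to a further step of this class, to get the barrier in the conductor-like model of acetonitrile, add 1.7 kcal/mol to the one in the gas phase; the margin on that is 0.6 kcal/mol, the span's greatest distance from the median; that margin is on the change of medium alone. For the step at hand, 22.0 kcal/mol plus 1.7 kcal/mol gives 23.7 kcal/mol; computed in the conductor-like model of acetonitrile, the barrier is 24.5 kcal/mol; the two lie 0.8 kcal/mol apart, outside the margin; without the 1.7 kcal/mol of the rule the gap is 2.5 kcal/mol.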